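The question: when the carbon-hydrogen bond of ethane adds across a charge-separated oxonium molecule, which bonds change, at what cost in energy, and through what kind of transition state?

The forecaster thought of the step as a concerted addition of that bond across a cationic oxonium system. Partner A is `C/[CH:4]=[O+:1]/[C:3](N)=C(\[O-])O`, which bears O1, C3 and C4, and partner B is `C[CH3:2]`, which bears C2 and H2. From the drawn structures, C3-H2 and C4-C2 form, C2-H2 breaks, C4-O1 and the enolate double bond at C3 drop to single bonds, and the bond to the negative oxygen rises to a double bond. The forecaster reasoned that the positive oxygen O1 would make C4 strongly electrophilic. It reasoned that C3 would act as a nucleophilic carbon, with the enolate pushing electrons through it. The forecaster pictured C2 moving onto C4 and H2 moving onto C3 in a single event. Partner B should be a poor partner for this, with a strong and unpolarized carbon-hydrogen bond. Partial charge on C2 should find no stabilization. A hydrogen in transit should also make the arrangement geometrically tight. The forecaster argued that these costs would weigh heavily on the barrier. It reasoned that quenching the charges and making two sigma bonds at the price of one would pull the barrier down. The forecaster expected the hydrogen transfer to be the advanced part of the change at the transition state. It expected the C4-C2 distance to stay long. The forecaster concluded that these two would balance in a central transition state.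

For what follows, the level is ωB97M-V/def2-TZVP//B3LYP-D3(BJ)/def2-SVP in the gas phase and the energies are given in electronic energy, unless something else is named; a barrier is counted from the separated molecules. Between the two possible orbital pairings, the gap from the HOMO of partner A to the LUMO of partner B at B3LYP-D3(BJ)/def2-SVP, 6.9 eV, is smaller than the gap from the HOMO of partner B to the LUMO of partner A at B3LYP-D3(BJ)/def2-SVP, 7.5 eV. The path runs in one stage, and the saddle point on it has a single imaginary frequency of 1366i cm-1. Reaching that saddle point takes a 24.6 kcal/mol barrier in electronic energy above the separated molecules at ωB97M-V/def2-TZVP//B3LYP-D3(BJ)/def2-SVP in the gas phase. The blind forecast of 38.0 kcal/mol for the barrier in electronic energy above the separated molecules at ωB97M-V/def2-TZVP//B3LYP-D3(BJ)/def2-SVP in the gas phase lies 13.4 kcal/mol over the calculated value.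

Now the geometry of the saddle point. The hydrogen in transit stands at a C3-H2 distance of 1.46 Å at the transition state. The forecast of 1.45 Å for C3-H2 is 0.01 Å shorter than the calculated value and counts as a hit. The new carbon-carbon contact comes in at a C4-C2 distance of 2.31 Å. The forecast of 2.25 Å for C4-C2 is 0.06 Å shorter than the calculated value and counts as a hit. The bond being broken in partner B starts from a C2-H2 distance of 1.10 Å at the reactant end of the path and stands at a C2-H2 distance of 1.34 Å at the transition state. The path ends with a C3-H2 distance of 1.11 Å at the product end of the path and a C4-C2 distance of 1.53 Å.

Next, the motion that carries the system across the saddle point. C3-H2 makes up 49% of the stretching of the three forming and breaking bonds in the imaginary mode, while C2-H2 makes up 50% of the stretching of the three forming and breaking bonds in the imaginary mode. C4-C2 makes up 1% of the stretching of the three forming and breaking bonds in the imaginary mode.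

Bond orders are Wiberg bond orders in the IAO basis and charges are IAO charges, at B3LYP-D3(BJ)/def2-SVP. The saddle point carries C3-H2 with a bond order of 0.39 at the transition state, C4-C2 with a bond order of 0.36 and C2-H2 with a bond order of 0.52. The oxonium link appears as C4-O1 with a bond order of 1.23. Across the two molecules the calculation assigns a net charge of -0.01 e on partner A at the transition state and a net charge of 0.01 e on partner B at the transition state. How far has each bond come? C3-H2 stands at 43% of its change in bond order at the transition state; C4-C2 stands at 36% of its change in bond order; C2-H2 stands at 46% of its change in bond order. Of the two bonds to the moving hydrogen, at the transition state, C2-H2 and C3-H2 are about equally far along. On average the three forming and breaking bonds stand at 42% of their change in bond order at the transition state, with a synchronicity of 0.93 at the transition state. The blind forecast that the transition state would be central holds: the transition state is central.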